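`COC(=O)C[NH2+:7][BH3-:1].C1CC1[CH:8]=[O:3]`

Which of the bonds H7-O3, H1-C8, H7-N7 and B1-H1 have to be made, and which broken, in `COC(=O)C[NH2+:7][BH3-:1].C1CC1[CH:8]=[O:3]>>COC(=O)C[NH:7][BH2:1].C1CC1[CH2:8][OH:3]`?

The step drawn here, read from left to right, is a transfer of two hydrogens from an amine borane to a carbonyl group.

H7-N7 and B1-H1 break, while H7-O3 and H1-C8 form. C8-O3 drops to a single bond.

What sits at the reacting atoms of the amine borane? Nitrogen N7 carries the formal positive charge. It bears H7, a second hydrogen, boron B1 and a methylene group, and that methylene group leads on to the methyl ester group. Boron B1 carries the formal negative charge and bears H1 and two further hydrogens.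

What sits at the reacting atoms of the aldehyde? Carbon C8 bears one hydrogen and a cyclopropyl group, a three-membered carbon ring, and is double-bonded to O3. Oxygen O3 bears no further atom.

What is new in the products? In the alcohol, C8 bears two hydrogens, the former H1 among them, and O3 bears the former H7. In the other product, N7 bears one hydrogen, B1 bears two, and neither atom has a formal charge.

Both barriers count from the separated molecules, at B3LYP-D3(BJ)/def2-SVP in the gas phase, with geometries and harmonic frequencies of that level; in this class two molecules meet at the saddle point. At absolute zero the vibrations still hold energy, the zero-point energy; its change up to the saddle point corrects the electronic barrier. The correction of -1.1 kcal/mol carries this step's electronic barrier, 3.1 kcal/mol, to the barrier with zero-point energy, 2.0 kcal/mol. The class is counted over 45 steps: their median correction is -1.1 kcal/mol, and four in five of them fall between -1.4 kcal/mol and -0.5 kcal/mol; the step told here lies inside that range. Expect a further step's barrier with zero-point energy to be its electronic barrier less 1.1 kcal/mol, with a margin of 0.6 kcal/mol, as in at least four of five counted steps of the class. On this step the rule predicts 2.0 kcal/mol, the calculation finds 2.0 kcal/mol, 0.0 kcal/mol away, inside the margin.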